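The forecaster saw the structures and the bonds that change, and it saw no number from the calculation. The reaction as drawn is `O(c1ccc(-[c:5]2[cH:4][cH:2][nH]n2)cc1)c1ccc(cc1)F.[CH3:6]>>[CH3:6][C@@H:4]1[CH:2]NN=[C:5]1c1ccc(Oc2ccc(F)cc2)cc1`. The substrate has a five-membered ring with two neighbouring nitrogens. C5 carries the aryl ether part of the molecule, and C4, with one hydrogen, lies between C5 and C2. The methyl radical bonds to C4, and C4-C6 is the bond that forms. In the product C4 carries the methyl group and C2 is the radical carbon. The step is an attack of a small carbon radical at a carbon of a five-membered aromatic ring.

The forecaster reasoned that methyl addition to benzene was the closest comparison. It reasoned that the barrier there came from aromatic stabilisation lost while the new bond was only partly formed. The weaker aromatic character of this ring should help, and the lone pair on the neighbouring nitrogen should steady the radical left on C2. The forecaster argued that polar assistance would be small because C4 was electron rich and the methyl radical had almost no electrophilic character. The aryl group on C5 should also get slightly in the way of the incoming methyl. The forecaster concluded that these effects would roughly cancel, and that the barrier would sit slightly above the benzene value. The forecaster expected an early transition state with a long forming bond, since the addition should release energy.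

Now for the calculation. Throughout, numbers mean gas-phase electronic energy, counted from the separated molecules. OrbMol v2 (a neural network potential) supplied coordinates and energies.

This addition has a barrier of 11.1 kcal/mol. The blind forecast of 10.5 kcal/mol for the barrier was 0.6 kcal/mol too low. The step comes with a -10.0 kcal/mol reaction energy, between the separate, relaxed molecules of the two sides. The path began from one initial conformer.

On to the geometry, beginning with the two ring bonds at C4. The calculation returns a C4-C2 distance of 1.37 Å at the reactant end of the path and C5-C4 measuring 1.41 Å at the path's start. Then come C4-C2 measuring 1.40 Å at the saddle point and C5-C4 measuring 1.45 Å in the transition structure. Subsequently we have C4-C2 of length 1.49 Å at the path's end and C5-C4 measuring 1.52 Å at the path's end. The new bond shows C4-C6 measuring 1.54 Å at the end of the path and C4-C6 measuring 2.11 Å at the saddle. The forecast of 2.29 Å for C4-C6 proved 0.18 Å too long. The potential stands in for ωB97M-V/def2-TZVPD. The energy of the separated reactants was raised by four tenths of a kcal/mol, a shift fitted to DFT on similar steps.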